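Which bonds have to be made and broken in this step, `ClC=[C:9]=[O:2].O=[C:5]=[CH:7]F>>O=[C:5]1[O:2]/[C:9](=C\Cl)[C@@H:7]1F`?

As drawn, from left to right, this step is a [2+2] cycloaddition of two ketenes to a 4-alkylidene beta-lactone (the diketene type). Two bonds have to be made: C7-C9 forms, and C5-O2 forms. No bond is lost altogether. C7-C5 drops to a single bond, and C9-O2 drops to a single bond, so each of these two pairs of atoms stays joined.

Now take the two molecules one at a time. `ClC=[C:9]=[O:2]` is chloroketene. Its chain runs from O2 through a double bond to C9, and from C9 through another double bond to an unlabelled carbon, which bears the chlorine and one hydrogen. `O=[C:5]=[CH:7]F` is fluoroketene. Its chain runs from an unlabelled oxygen through a double bond to C5, and from C5 through another double bond to C7, which bears the fluorine and one hydrogen. C9 and C5 are the central carbons of the two ketene units, and neither bears a hydrogen or a halogen.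

Each partner brings one of its double bonds to the reaction. Chloroketene brings its carbon-oxygen double bond, C9 and O2, and fluoroketene brings its carbon-carbon double bond, C5 and C7. The double bond from C9 to the chlorine-bearing carbon is drawn on both sides, and so is the double bond from C5 to the unlabelled oxygen.

The product, `O=[C:5]1[O:2]/[C:9](=C\Cl)[C@@H:7]1F`, has a new ring of four atoms, in the order C5, O2, C9, C7. C5 is now a carbonyl carbon bonded to O2, C9 bears O2 and the exocyclic double bond, and C7 is a stereocentre with its fluorine and hydrogen.

Gas phase, electronic energies, barriers from the separated molecules; the geometries come from B3LYP-D3(BJ)/def2-SVP. +2.3 kcal/mol: by so much this step's barrier moves from B3LYP-D3(BJ)/def2-SVP, 7.5 kcal/mol, to ωB97M-V/def2-TZVP, 9.8 kcal/mol. In its class, 266 steps computed alike, the same change comes to +2.4 kcal/mol in the median and to between +0.7 kcal/mol and +3.4 kcal/mol in eight of ten: this step lies inside that span. The barrier at B3LYP-D3(BJ)/def2-SVP with the class's median added came within 1.7 kcal/mol of the barrier at ωB97M-V/def2-TZVP in eight of ten or more of these steps: allow for as much on a next step of the class. Held against this step: the sum, 9.9 kcal/mol, lies 0.1 kcal/mol from the barrier at ωB97M-V/def2-TZVP, 9.8 kcal/mol: inside the allowance.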